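Before any energy, what do the structures themselves say? The reaction as drawn is `O=[S@:6](c1ccc(Br)cc1)[O:9][CH2:1][C:8](Cl)=[CH2:2]>>O=[S:6](c1ccc(Br)cc1)([CH2:2][C:8](Cl)=[CH2:1])=[O:9]`. S6 carries the bromophenyl ring and a doubly bonded oxygen, and it is joined through O9 to the methylene C1. Next to C1 stands C8, which bears the chlorine and is doubly bonded to the terminal methylene C2. On the product side C2 is bonded to sulfur, which now has two doubly bonded oxygens. So C2-S6 forms and C1-O9 breaks. The drawn bond orders change as well: C2-C8 drops to a single bond, C8-C1 rises to a double bond, and O9-S6 rises to a double bond. As drawn, from left to right, this step is a [2,3] rearrangement of an allyl sulfinate to an allyl sulfone.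

A sceptic asks next what exactly was computed. The saddle point and the minima on both sides were optimised at B3LYP-D3(BJ)/def2-SVP in gas phase, and at that saddle point the reacting atoms form a ring of five atoms. Every other level is a single point on those structures. Three questions are open. How high is the barrier at the geometry's own level? What does each other level give for this same saddle point? How far does each stand from the geometry's own level?

Unless something else is named, barriers are counted from the reactant at its lowest located minimum and given in electronic energy, in the gas phase, at B3LYP-D3(BJ)/def2-SVP. The reference for this step is a 36.9 kcal/mol barrier at B3LYP-D3(BJ)/def2-SVP in the gas phase, in electronic energy, above the reactant at its lowest located minimum. Each remaining level now has to be asked in turn. A first single point brings a 33.1 kcal/mol barrier at B3LYP/6-31G(d)//B3LYP-D3(BJ)/def2-SVP in the gas phase, in electronic energy, above the reactant at its lowest located minimum. The next one comes to a 30.3 kcal/mol barrier at B3LYP-D3(BJ)/def2-TZVP//B3LYP-D3(BJ)/def2-SVP in the gas phase, in electronic energy, above the reactant at its lowest located minimum. The last, with a different functional, gives a 31.6 kcal/mol barrier at PBE0-D3(BJ)/def2-TZVP//B3LYP-D3(BJ)/def2-SVP in the gas phase, in electronic energy, above the reactant at its lowest located minimum.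

What of the product, set against the reactant? The geometry's own level gives a 4.1 kcal/mol reaction energy at B3LYP-D3(BJ)/def2-SVP in the gas phase, in electronic energy, between the reactant and the product, each at its lowest located minimum. The first single point brings a 0.5 kcal/mol reaction energy at B3LYP/6-31G(d)//B3LYP-D3(BJ)/def2-SVP in the gas phase, in electronic energy, between the reactant and the product, each at its lowest located minimum. The next one comes to a -10.3 kcal/mol reaction energy at B3LYP-D3(BJ)/def2-TZVP//B3LYP-D3(BJ)/def2-SVP in the gas phase, in electronic energy, between the reactant and the product, each at its lowest located minimum. The last gives a -13.4 kcal/mol reaction energy at PBE0-D3(BJ)/def2-TZVP//B3LYP-D3(BJ)/def2-SVP in the gas phase, in electronic energy, between the reactant and the product, each at its lowest located minimum.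

How far, then, does each single point stand from the reference barrier? Take the first again: set against B3LYP-D3(BJ)/def2-SVP, B3LYP/6-31G(d)//B3LYP-D3(BJ)/def2-SVP lowers the barrier, counted from the reactant at its lowest located minimum, by 3.8 kcal/mol; both barriers are in electronic energy in the gas phase. For the next one, set against B3LYP-D3(BJ)/def2-SVP, B3LYP-D3(BJ)/def2-TZVP//B3LYP-D3(BJ)/def2-SVP lowers the barrier, counted from the reactant at its lowest located minimum, by 6.6 kcal/mol; both barriers are in electronic energy in the gas phase. And for the last, set against B3LYP-D3(BJ)/def2-SVP, PBE0-D3(BJ)/def2-TZVP//B3LYP-D3(BJ)/def2-SVP lowers the barrier, counted from the reactant at its lowest located minimum, by 5.3 kcal/mol; both barriers are in electronic energy in the gas phase.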